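`CC(C)/[CH:7]=[S+:6]/[O-:1].CC(=O)OCC[C:5]#[CH:9]>>CC(=O)OCC[C:5]1=[CH:9][C@H:7](C(C)C)[S:6][O:1]1`

`CC(C)/[CH:7]=[S+:6]/[O-:1].c1coc(C[C:5]#[CH:9])n1>>CC(C)[C@H:7]1[S:6][O:1][C:5](Cc2ncco2)=[CH:9]1`

One class holds both reactions shown: taken from left to right as drawn, either one is a 1,3-dipolar cycloaddition of a sulfine (a thiocarbonyl oxide) to an alkyne.

The acetoxymethyl member and the oxazol-2-yl member share one left-hand partner, the sulfine `CC(C)/[CH:7]=[S+:6]/[O-:1]`, in which C7 carries an isopropyl group and a hydrogen, S6 bears a formal positive charge and O1 a formal negative charge. The other molecule on the left-hand side is in each case a terminal alkyne, with C9 as its hydrogen-bearing end and C5 as its substituted end: `[CH:9]#[C:5]CCOC(C)=O` in the acetoxymethyl member and `[CH:9]#[C:5]Cc1ncco1` in the oxazol-2-yl member. The right-hand side of each member is one neutral molecule, built around a five-membered ring of O1, S6, C7, C9 and C5. This ring contains two bonds that the left-hand side lacks, C7-C9 and O1-C5. The triple bond C9-C5 of the alkyne is a double bond in the ring, C7-S6 drops to a single bond, and the formal charges on S6 and O1 are gone. The one group that changes is attached to the methylene carbon on C5: an acetoxymethyl group in the acetoxymethyl member, an oxazol-2-yl ring in the oxazol-2-yl member. On both sides that methylene carbon stands between the group and C5, an atom whose bonds change.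

Gas phase and electronic energy are common to the four reaction energies; a reaction energy is, for both members, the difference between the separate, relaxed molecules of the two sides, left-hand side subtracted from right-hand side; lower means further towards the negative; at 1.0 kcal/mol or less apart, two reaction energies are too close to call; at neither level is a structure relaxed again: reactants and products stand as optimised at B3LYP-D3(BJ)/def2-SVP.

At B3LYP/def2-SVP the acetoxymethyl member shows a reaction energy of -59.3 kcal/mol, the oxazol-2-yl member one of -61.1 kcal/mol; the oxazol-2-yl member's reaction energy is the lower of the two, by 1.8 kcal/mol.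

For the reaction energy at B3LYP-D3(BJ)/def2-SVP the calculation returns -69.9 kcal/mol for the acetoxymethyl member and -69.7 kcal/mol for the oxazol-2-yl member; with a difference of 0.2 kcal/mol no lower member is named.

On paper, the oxazol-2-yl member's reaction forwards and the acetoxymethyl member's backwards add up to an exchange, whose energy is the oxazol-2-yl member's reaction energy less the acetoxymethyl member's.

As the level changes, the acetoxymethyl member's reaction energy shifts by -10.6 kcal/mol, the oxazol-2-yl member's by -8.6 kcal/mol; the difference reads -1.8 kcal/mol at B3LYP/def2-SVP and +0.2 kcal/mol at B3LYP-D3(BJ)/def2-SVP and so changes by 2.0 kcal/mol.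

The count for this class covers 566 pairs built from 461 reactions: a pair's difference changes by a median of 0.7 kcal/mol, against 8.4 kcal/mol for a reaction energy alone, both as sizes; in eight pairs out of ten the change is 1.3 kcal/mol or less; a lower member can be named at B3LYP/def2-SVP in 429 pairs: at B3LYP-D3(BJ)/def2-SVP the same member is lower in 390, the other in 1, and the call is too close in 38; that count includes this pair.

For one more pair from the class, the difference at B3LYP-D3(BJ)/def2-SVP can be put equal to the one at B3LYP/def2-SVP, a rule that is off by 1.3 kcal/mol or less eight times out of ten; of the 429 ranked pairs the ranking survives in 390; one reaction energy alone shifts by 8.4 kcal/mol in the median, at least double the 0.7 kcal/mol of a difference; whether either level is right in itself, these counts do not say.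

The rule, applied to this pair, misses by 2.0 kcal/mol, outside the 1.3 kcal/mol allowed; at B3LYP/def2-SVP the lower reaction energy belongs to the oxazol-2-yl member; at B3LYP-D3(BJ)/def2-SVP the call is too close.

How often such an estimate holds was counted on some computed cases of the class; for further cases it may hold less often.

The def2-SVP basis is too small for the bonds of oxidised sulfur. B3LYP-D3(BJ)/def2-SVP puts the reaction energies too low: on the same geometries ωB97M-V/def2-TZVP gives -55.2 kcal/mol for the acetoxymethyl member and -56.1 kcal/mol for the oxazol-2-yl member.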